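What can be read off the drawings before any energy is known? The hydrogen member is `[CH:6]#[C:3][C@H:1]1C[NH:4]1`, the methyl member `C[C:6]#[C:3][C@H:1]1C[NH:4]1`. Each is a three-membered ring that holds nitrogen, with an alkyne attached at the ring carbon C1. In the step `C1[NH:4][C@H:1]1[C:3]#[CH:6]>>C([NH2:4])[C-:1]=[C:3]=[CH+:6]` three bonds are redrawn. N4-H1 forms, C1-H1 breaks, and C1-N4 breaks, which opens the ring. The three reacting atoms C1, H1 and N4 make up a ring of three atoms at the saddle point. The product is drawn with a negative formal charge on C1 and a positive one on C6.

Where does the varied group sit? It sits on C6, the outer alkyne carbon. C6 is bonded to C3, and C3 to C1. The group is therefore two atoms away from the nearest atom that gains or loses a bond.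

What would one expect from that alone? The forecaster reasoned that the saddle point should already carry part of the charge separation drawn in the product. It reasoned that a methyl group on C6 would steady the growing positive charge there, whereas a hydrogen would offer nothing of the kind. The forecaster judged the effect to be purely electronic, since the group was thought to be remote from the moving atoms. The methyl member was thus expected to need the smaller climb.

To test this an energy convention has to be fixed: barriers are counted from the minimum at the reactant end of the path; unless something else is named they are given in electronic energy, in the gas phase, at ωB97M-V/def2-TZVP//B3LYP-D3(BJ)/def2-SVP. On the two climbs the calculation gives that the barrier in electronic energy above the minimum at the reactant end of the path at ωB97M-V/def2-TZVP//B3LYP-D3(BJ)/def2-SVP in the gas phase of the methyl member and that of the hydrogen member lie 0.1 kcal/mol apart, which counts as about the same. The blind forecast that the methyl member would have the lower barrier does not hold: the barrier in electronic energy above the minimum at the reactant end of the path at ωB97M-V/def2-TZVP//B3LYP-D3(BJ)/def2-SVP in the gas phase for the hydrogen member, 62.6 kcal/mol, and that for the methyl member, 62.7 kcal/mol, are about the same.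

What does the saddle point look like in each member? A word on terms comes in here: by bond order is meant the Wiberg bond order in the IAO basis, at B3LYP-D3(BJ)/def2-SVP. According to the calculation, the transition state is central in both members. For the three redrawn bonds the calculation finds that the two members are about the same in the N4-H1 distance, the C1-H1 distance, the C1-N4 distance, the mean share of their change in bond order that the three forming and breaking bonds have made and the synchronicity, all at the transition state.

Where does the step end? The calculation gives that the reaction energy in electronic energy between the minima at the two ends of the path at ωB97M-V/def2-TZVP//B3LYP-D3(BJ)/def2-SVP in the gas phase for the methyl member, 49.6 kcal/mol, is lower than that for the hydrogen member, 50.9 kcal/mol.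

What remains at the level of the geometry itself? There the calculation gives a barrier for the hydrogen member of 60.8 kcal/mol in electronic energy above the minimum at the reactant end of the path at B3LYP-D3(BJ)/def2-SVP in the gas phase. Beside it stands a barrier for the methyl member of 60.5 kcal/mol in electronic energy above the minimum at the reactant end of the path at B3LYP-D3(BJ)/def2-SVP in the gas phase.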